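In `Clc1ccc([S@:3]([CH2:2][CH:1]=[CH2:6])=[O:5])cc1>>Clc1ccc([S:3][O:5][CH2:6][CH:1]=[CH2:2])cc1` the bonds to be made and broken can be read straight from the two sides: C6-O5 forms and C2-S3 breaks. The other changes in the step are changes of bond order.

What becomes of the three carbons? In the reactant C2 is a methylene bonded to sulfur, C1 is the inner carbon of the allyl chain, and C6 is its terminal methylene, joined to C1 by the double bond. In the product C6 carries the oxygen, and the double bond stands between C1 and C2. So C1-C2 rises to a double bond and C6-C1 drops to a single bond. The chain has turned end for end: the carbon that held sulfur is now the free alkene end, and the carbon that was free now holds oxygen.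

What happens at sulfur and oxygen? S3 starts as the centre of a sulfoxide, with O5 drawn on it by a double bond, C2 and the chlorophenyl ring as its other neighbours, and a stereo mark. In the product S3 has two neighbours, the ring and O5, and it carries no stereo mark as drawn. S3-O5 drops to a single bond, and O5 is bonded to S3 and C6, which makes the product an allyl sulfenate. The six-membered ring with its chlorine stands on S3 on both sides, and none of its bonds changes.

How do O5 and C6 reach each other? Along the reactant, O5 is linked through S3, C2 and C1 to C6. At the saddle point the reacting atoms form a ring of five atoms: S3, O5, C6, C1 and C2.

How high is the pass over that ring?

No structure was relaxed in a solvent: each number there rests on single points at the gas-phase geometries and is set against the gas phase; energies are electronic, at B3LYP-D3(BJ)/def2-SVP, the barrier counted from the minimum at the reactant end of the path; 0.5 kcal/mol or less counts as about the same. In the calculation, the rearrangement of the sulfoxide has a barrier of 11.4 kcal/mol in the gas phase.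

Acetonitrile raises the barrier by 2.7 kcal/mol in the conductor-like model and raises it by 1.9 kcal/mol in SMD. Toluene raises the barrier by 1.4 kcal/mol in the conductor-like model and raises it by 0.7 kcal/mol in SMD. Acetonitrile leaves the barrier 1.3 kcal/mol above where toluene leaves it, both in the conductor-like model.

Charges are IAO charges. The labelled atoms are S3 and O5 of the sulfoxide group and C2, C1 and C6 of the allyl chain, and at them C6-O5 forms, C2-S3 breaks, C1-C2 rises to a double bond, and C6-C1 and S3-O5 each drop to a single bond. At the transition state the labelled atoms bear 0.66 e less charge, signs aside, than at the reactant end of the path. Of every 100 steps computed alike whose labelled atoms bear over 0.10 e less charge, signs aside, at the transition state, acetonitrile in the conductor-like model lowers the barrier in 31, leaves it about the same in 36 and raises it in 33: this step is one of the 33 with the higher barrier; in SMD acetonitrile raises this step's barrier. On the same geometries the more reliable ωB97M-V/def2-TZVP gives this step a gas-phase barrier of 23.8 kcal/mol.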